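One aldehyde, `O=CCc1ccoc1`, meets two dienes. One diene is `C=CC(=C)Br`, the bromo member, and the other is `C=CC(=C)C(C)=O`, the acetyl member. The bromo reaction as drawn, with its reacting atoms labelled, is `Br[C:7]([CH:4]=[CH2:2])=[CH2:5].c1cc(C[CH:3]=[O:9])co1>>Br[C:7]1=[CH:4][CH2:2][C@@H:3](Cc2ccoc2)[O:9][CH2:5]1`. The acetyl reaction carries the same labels.

Where does the varied group sit? It stands on C7, an internal carbon of the diene, bonded to C4 and to C5. C7 gains no new bond itself, and the group sits next to the reacting end C5. C2 lies at the other end of the diene, beyond C4. The aldehyde brings C3 and O9. Two bonds form, C2-C3 and C5-O9, and a ring of six atoms closes in the product. C2-C4, C5-C7 and C3-O9 drop to single bonds, and C4-C7 rises to a double bond.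

What should the change of group do to the barrier? The forecaster pictured the aldehyde carbonyl as an electron-poor partner that would welcome electron density on the diene. It expected positive character to gather over C4, C7 and C5, with C7 at the centre. The forecaster argued that the acetyl group would pull density out of the diene and work against that positive character. It reasoned that bromine would withdraw inductively but give some of that back through its lone pairs. The forecaster concluded that the bromo member would have the lower barrier, and it guessed a figure for the gap.

Energies are given in electronic energy at ωB97M-V/def2-TZVP//B3LYP-D3(BJ)/def2-SVP in the gas phase and a barrier is counted from the separated molecules, unless something else is named. The order of the two members: the blind forecast that the bromo member would have the lower barrier does not hold: the barrier in electronic energy above the separated molecules at ωB97M-V/def2-TZVP//B3LYP-D3(BJ)/def2-SVP in the gas phase for the acetyl member, 19.7 kcal/mol, is lower than that for the bromo member, 26.3 kcal/mol. The blind forecast of 3.0 kcal/mol for the gap by which the bromo member would lie below the other, both barriers taken in electronic energy above the separated molecules at ωB97M-V/def2-TZVP//B3LYP-D3(BJ)/def2-SVP in the gas phase, came out 9.6 kcal/mol too large. Set side by side, the barrier in electronic energy above the separated molecules at ωB97M-V/def2-TZVP//B3LYP-D3(BJ)/def2-SVP in the gas phase of the acetyl member lies 6.6 kcal/mol below that of the bromo member.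

How do the two transition states compare? In each member the reacting atoms form a ring of six atoms there, in the exo arrangement. C7 is bonded directly to C5. The bond to ask about next is C5-O9, which joins that carbon to the aldehyde oxygen. Here C5-O9 at the transition state of the acetyl member, 1.98 Å, is shorter than that bond at the transition state of the bromo member, 2.02 Å. Then comes the other end of the diene, two bonds away from C7. Across that end, C2-C3 at the transition state of the bromo member, 2.05 Å, is shorter than that bond at the transition state of the acetyl member, 2.09 Å.

How much of its change has each new bond made at that point? Bond orders are Wiberg bond orders in the IAO basis, at B3LYP-D3(BJ)/def2-SVP. The two members are about the same in the share of its change in bond order that C2-C3 has made and the share of its change in bond order that C5-O9 has made, all at the transition state. Along the path, the transition state is central in both members.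

Where does the step end? It ends in the drawn products, `BrC1=CC[C@@H](Cc2ccoc2)OC1` for the bromo member and `CC(=O)C1=CC[C@H](Cc2ccoc2)OC1` for the acetyl member. The reaction energy in electronic energy between the separate, relaxed molecules of the two sides at ωB97M-V/def2-TZVP//B3LYP-D3(BJ)/def2-SVP in the gas phase for the acetyl member, -33.7 kcal/mol, is lower than that for the bromo member, -29.6 kcal/mol.

A second pair of barriers comes last: the barrier in electronic energy above the separated molecules at B3LYP-D3(BJ)/def2-SVP in the gas phase for the acetyl member, 14.6 kcal/mol, is lower than that for the bromo member, 20.8 kcal/mol.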